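Bonds to make and break in `c1n[c:1](C2OCCO2)[n:2][n:3][cH:5]1.CO[C:8]#[CH:9]>>CO[c:8]1[cH:5]cn[c:1](C2OCCO2)[cH:9]1.[N:2]#[N:3]`: C5-C8 and C1-C9 form, C5-N3 and N2-C1 break. The step drawn here, read from left to right, is a Diels-Alder reaction of a triazine or pyridazine with an alkyne in which dinitrogen leaves in the same kinetic step. From the saddle point the path followed at this level leads down to the aromatic ring and dinitrogen; at the bicyclic adduct's geometry, far below the saddle point, it crosses a nearly flat shelf, falling only a little, without stopping at a minimum: on this path cycloaddition and loss of dinitrogen are one step. The six-membered ring on the left is a triazine with three nitrogens and three carbons, its atoms in sequence being C1, N2, N3, C5, an unlabelled carbon bearing hydrogen and an unlabelled nitrogen bonded back to C1. C1 and C5 stand opposite each other across that ring, and N2 and N3 are the adjacent pair of nitrogens between them on one side. C1 bears a dioxolane ring, a five-membered cyclic acetal attached through the carbon between its two oxygens, and C5 bears one hydrogen. The other molecule is methoxyacetylene: C8 carries the methoxy group through its oxygen, C9 carries one hydrogen, and C8-C9 is a triple bond. N3-N2 is a ring bond of the triazine and the triple bond of the dinitrogen that leaves. What is new in the product is a pyridine ring with C5-C8, C1-C9 and C8-C9 as ring bonds; in it C8 bears the methoxy group, C1 the dioxolane ring, C5 and C9 one hydrogen each, and C9 stands between C8 and C1. Geometries from B3LYP-D3(BJ)/def2-SVP; on them electronic energies in the gas phase, barriers from the separated molecules. This step's barrier is 20.7 kcal/mol at M06-2X/def2-TZVP and 20.0 kcal/mol at ωB97M-V/def2-TZVP: it moves by -0.7 kcal/mol. In its class 296 steps are computed alike, median move -0.5 kcal/mol; eight of ten are found in the span from -1.0 kcal/mol to -0.1 kcal/mol: this step lies inside that span. At -0.5 kcal/mol the class's median move adds little, so the allowance matters most; for a next step computed alike, put the ωB97M-V/def2-TZVP barrier at the M06-2X/def2-TZVP barrier plus the class's median, allowance 0.5 kcal/mol: in eight of ten cases or more a counted step stayed within the allowance. Left as they are, this step's two barriers are 0.7 kcal/mol apart; counting the median in, the sum is 20.2 kcal/mol, the distance 0.2 kcal/mol: within the allowance. This step is itself among the 296 steps counted.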